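Which groups sit on the reacting atoms? The drawing settles that: `[CH3:6][OH:4].COCC[C:1](C)=[O:2]>>[CH2:6]=[O:4].COCC[C@H:1](C)[OH:2]`. C1 is a carbonyl carbon, double-bonded to O2, and it carries a methyl group and a chain with an ether oxygen in it. C6 is the methyl carbon of the alcohol, joined to the hydroxyl oxygen O4. H6 sits on C6 and H4 sits on O4. The step drawn here, read from left to right, is an uncatalysed transfer of two hydrogens from an alcohol to a carbonyl group. As drawn, H6-C1 and H4-O2 form; H6-C6 and O4-H4 break; C1-O2 drops to a single bond and C6-O4 rises to a double bond.

What would a reader of these structures alone conclude? The forecaster reasoned that moving H6 from C6 to C1 would be costly with no metal at hand. It reasoned that the alkyl groups on C1 would make that carbon a poor acceptor of H6. The barrier should be high. The forecaster expected H4-O2 to change before H6-C1, since a proton shift between two oxygens should be easy and the carbon-to-carbon motion of H6 should be the difficult part. The forecaster judged that the transition state would be central, with C1-O2 partly stretched and C6 partly flattened. It expected one saddle point and no intermediate, so the path should run in one stage.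

Now to the calculation, where barriers are counted from the complex of the two partners; unless something else is named they are given in electronic energy, in the gas phase, at B3LYP-D3(BJ)/def2-SVP. The bond orders are of Wiberg's kind, in the IAO basis.

Where do H6 and H4 stand near the start of the stretch? 5% into the stretch of the path in which the bonds change, the electronic energy at B3LYP-D3(BJ)/def2-SVP in the gas phase stands at 12.8 kcal/mol above the complex of the two partners; H6-C1 is 1.90 Å long (bond order 0.05), H4-O2 is 1.58 Å long (0.12), H6-C6 is 1.11 Å long (0.90), O4-H4 is 0.98 Å long (0.75).

Where does the saddle point lie? The transition state comes at 45% of the stretch of the path in which the bonds change. How far have the bonds come there? The blind forecast that the transition state would be central holds: judged by how far the bond changes have come at the transition state, 52% on average (under 40% early, over 60% late), the transition state is central; the per cent of the stretch says where it lies on the way, which is another measure. How does H6 stand between C6 and C1 at that saddle point? At the transition state, H6-C6 and H6-C1 are about equally far along. And H4, between O4 and O2? H4-O2 and O4-H4 are about equally far along at the transition state.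

Does H4-O2 run out in front of H6-C1? The blind forecast that H4-O2 would change before H6-C1 along the path does not hold: along the path H4-O2 and H6-C1 change together. A check on those two bonds: H4-O2 reaches half of its change at 44% of the stretch of the path in which the bonds change, and H6-C1 reaches half of its change at 46% of that stretch. How many stages are there, then? The blind forecast that the path would run in one stage holds: along the path the bonds change in one stage.

How high is the climb? The calculation gives a barrier of 40.2 kcal/mol in electronic energy above the complex of the two partners at ωB97M-V/def2-TZVP//B3LYP-D3(BJ)/def2-SVP in the gas phase. Beside it stands a barrier of 34.0 kcal/mol in electronic energy above the complex of the two partners at B3LYP-D3(BJ)/def2-SVP in the gas phase. The blind forecast of 47.0 kcal/mol for the barrier in electronic energy above the complex of the two partners at B3LYP-D3(BJ)/def2-SVP in the gas phase was 13.0 kcal/mol too high.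

And what is left of H6-C6 and O4-H4 near the close of the stretch? 97% into the stretch of the path in which the bonds change, the electronic energy at B3LYP-D3(BJ)/def2-SVP in the gas phase stands at 18.9 kcal/mol above the complex of the two partners; H6-C1 is 1.11 Å long (bond order 0.85), H4-O2 is 0.98 Å long (0.78), H6-C6 is 1.81 Å long (0.08), O4-H4 is 1.72 Å long (0.09).

The point at 97% of that stretch is not the path's end: its energy stands 7.9 kcal/mol above the minimum at the product end of the path. The step carries a reaction energy of 11.0 kcal/mol in electronic energy between the minima at the two ends of the path at B3LYP-D3(BJ)/def2-SVP in the gas phase.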